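`COC/[CH:7]=[CH:4]/COC/[CH:5]=[CH:9]/[CH:6]=[CH2:2]`

A: Start with the bonds. C2-C7 forms and C5-C4 forms. Inside the diene, C2-C6 drops to a single bond and C9-C5 drops to a single bond, while C6-C9 rises to a double bond. In the alkene, C7-C4 drops to a single bond.

B: Diene and alkene belong to one molecule?

A: Yes. The reactant is `COC/[CH:7]=[CH:4]/COC/[CH:5]=[CH:9]/[CH:6]=[CH2:2]`. C5 and C4 are joined by a chain of a methylene group, an ether oxygen and a further methylene group. C7 carries the methoxymethyl group.

B: Then closing C5-C4 gives a ring through that chain as well.

A: The product, `COC[C@H:7]1[CH2:2][CH:6]=[CH:9][C@H:5]2COC[C@@H:4]21`, has a cyclohexene fused to a five-membered cyclic ether, and C5 and C4 are the shared atoms. The saddle point that was located has the trans shape.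

B: Where do the geometries come from?

A: The saddle point and the minima on both sides were optimised at B3LYP-D3(BJ)/def2-SVP in the gas phase. Each of the other levels is a single point on those structures.

B: Then my questions are these. How high is the barrier at the geometry's own level? What do the two other levels make of the same step? How large is each shift, and in which direction?

A: The convention comes ahead of any energy: what follows is electronic energy at B3LYP-D3(BJ)/def2-SVP in the gas phase wherever nothing else is named, with each barrier counted from the reactant at its lowest located minimum.

B: Good. The geometry's own level, then.

A: For this ring closure the calculation finds a barrier in electronic energy above the reactant at its lowest located minimum at B3LYP-D3(BJ)/def2-SVP in the gas phase that comes to 22.2 kcal/mol.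

B: Next, the level with the same functional name, with another basis set.

A: There the step has a barrier in electronic energy above the reactant at its lowest located minimum at B3LYP/6-31G(d)//B3LYP-D3(BJ)/def2-SVP in the gas phase that comes to 26.8 kcal/mol.

B: And the third level?

A: It assigns the step a barrier in electronic energy above the reactant at its lowest located minimum at M06-2X/6-311+G(d,p)//B3LYP-D3(BJ)/def2-SVP in the gas phase that comes to 25.0 kcal/mol.

B: Now the reaction energies, in the same order of levels.

A: The geometry's own level yields a -35.5 kcal/mol reaction energy in electronic energy between the separate, relaxed molecules of the two sides at B3LYP-D3(BJ)/def2-SVP in the gas phase. The second level comes with a -31.9 kcal/mol reaction energy in electronic energy between the separate, relaxed molecules of the two sides at B3LYP/6-31G(d)//B3LYP-D3(BJ)/def2-SVP in the gas phase. From the third comes a -37.1 kcal/mol reaction energy in electronic energy between the separate, relaxed molecules of the two sides at M06-2X/6-311+G(d,p)//B3LYP-D3(BJ)/def2-SVP in the gas phase.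

B: That leaves the shifts of the barrier against the geometry's own level.

A: In the same order: set against B3LYP-D3(BJ)/def2-SVP, B3LYP/6-31G(d)//B3LYP-D3(BJ)/def2-SVP raises the barrier, counted from the reactant at its lowest located minimum, by 4.7 kcal/mol, both in electronic energy in the gas phase.

B: And the other one?

A: Set against B3LYP-D3(BJ)/def2-SVP, M06-2X/6-311+G(d,p)//B3LYP-D3(BJ)/def2-SVP raises the barrier, counted from the reactant at its lowest located minimum, by 2.9 kcal/mol, both in electronic energy in the gas phase.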